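Exam question: for the step `CCC[C@H](C)[CH:9]=[O+:7][BH-:8](C)C>>CCC[C@H](C)[CH2:9][O:7][B:8](C)C`, follow the path from the reactant end to the product end, and state how high the barrier is and where the transition state lies.

Answer: the bond H8-C9 has to be made, the bond B8-H8 has to be broken, and C9-O7 drops to a single bond. The step drawn here, read from left to right, is a hydride shift from boron to carbon in the Lewis adduct of a borane and a carbonyl compound.

The structures come next. In the reactant, C9 carries one hydrogen of its own, a double bond to O7 and a bond to the stereocentre, which bears a methyl group and a propyl group. C9 thus has three neighbours. O7 is drawn with a positive formal charge and is bonded to B8. B8 is drawn with a negative formal charge and carries two methyl groups and H8, so it has four neighbours. In the product, C9 has four neighbours, the former H8 being one of them. O7 is a neutral oxygen in the product, with C9 and B8 as its two neighbours on both sides of the arrow. B8 is a neutral boron with three neighbours. H8 travels from B8 to C9, and these two atoms are both bonded to O7. The propyl group and the methyl group on the stereocentre are drawn alike on both sides, and so are the two methyl groups on B8.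

What follows is electronic energy at B3LYP-D3(BJ)/def2-SVP in the gas phase wherever nothing else is named, with each barrier counted from the minimum at the reactant end of the path. Bond orders are Wiberg bond orders in the IAO basis.

The atom to look at is H8, bonded to B8 in the reactant. For H8, 3% of the way along the stretch of the path in which the bonds change the electronic energy at B3LYP-D3(BJ)/def2-SVP in the gas phase lies 10.7 kcal/mol above the minimum at the reactant end of the path; H8-C9 measures 2.12 Å (bond order 0.04), B8-H8 measures 1.23 Å (0.88).

Where does the transition state lie? The transition state lies at 19% of the stretch of the path in which the bonds change. Judged by how far the bond changes have come at the transition state, 12% on average (under 40% early, over 60% late), the transition state is early; the per cent of the stretch says where it lies on the way, which is another measure. The path has a single stage.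

How high is the barrier? The climb comes out as a barrier of 11.1 kcal/mol at B3LYP-D3(BJ)/def2-SVP in the gas phase, in electronic energy, above the minimum at the reactant end of the path, and beside it stands a barrier of 10.6 kcal/mol at ωB97M-V/def2-TZVP//B3LYP-D3(BJ)/def2-SVP in the gas phase, in electronic energy, above the minimum at the reactant end of the path.

Then the atoms to read are C9 and B8, on either side of H8. 74% of the way along the stretch of the path in which the bonds change the electronic energy at B3LYP-D3(BJ)/def2-SVP in the gas phase lies 15.6 kcal/mol below the minimum at the reactant end of the path; H8-C9 measures 1.15 Å (bond order 0.76), B8-H8 measures 1.68 Å (0.14).

The path goes on beyond the point at 74% of that stretch: the energy there is still 30.5 kcal/mol above the minimum at the product end of the path. The step has a reaction energy of -46.1 kcal/mol at B3LYP-D3(BJ)/def2-SVP in the gas phase, in electronic energy, between the minima at the two ends of the path.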